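Propanoyl member: `CCC(=O)[C:7]1=[CH:5][O:1][C:4]1(C)C>>CCC(=O)[C:7]([CH:5]=[O:1])=[C:4](C)C`. 2-furyl member: `C[C:4]1(C)[O:1][CH:5]=[C:7]1c1ccco1>>C[C:4](C)=[C:7](c1ccco1)[CH:5]=[O:1]`.

Taken from left to right as drawn, the one reaction is a four-electron ring opening of a 2H-oxete and so is the other.

The single change between the two structures: the group on C7, a propanoyl group in the propanoyl member, a 2-furyl group in the 2-furyl member. Left-hand side, both members: a four-membered ring holding one oxygen and three carbons, with one ring double bond. Going round the ring: O1, C5, C7, C4, then back to O1; the double bond is C5-C7. Right-hand side, both members: an open chain, with the four-membered ring gone. C5 is now an aldehyde carbon, double-bonded to O1, and C7 stands between C5 and C4, with its double bond to C4.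

The bond changes are the same in both members. O1-C4 breaks, and no new bond joins atoms that were unbonded on the left. O1-C5 rises to a double bond. C7-C4 rises to a double bond. C5-C7 drops to a single bond.

Where the group sits: directly on C7, on both sides, and C7 is an atom whose bonds change. The propanoyl group is attached through its carbonyl carbon, the 2-furyl group through the ring carbon next to its oxygen. C5 and C4 are bonded to C7 on both sides, one atom away from the group.

The four reaction energies are computed at B3LYP-D3(BJ)/def2-SVP for the gas phase; right-hand side less left-hand side, taken between the reactant and the product, each at its lowest located minimum: that is either member's reaction energy; reaction energies are ranked with their signs, the more negative being the lower, and not ranked at 1.0 kcal/mol or less apart; neither kind of energy has structures of its own: structures and harmonic frequencies are those of B3LYP-D3(BJ)/def2-SVP; free energy is meant at 298.15 K, with each molecule as an ideal gas at 1 atm.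

Taken in electronic energy, the reaction energy is -16.0 kcal/mol in the propanoyl member's case and -19.8 kcal/mol in the 2-furyl member's; the two differ by 3.8 kcal/mol, with the 2-furyl member the lower.

The propanoyl member's reaction energy in free energy amounts to -17.7 kcal/mol, the 2-furyl member's to -21.6 kcal/mol: a difference of 3.9 kcal/mol, and the 2-furyl member lies lower.

Run the 2-furyl member's reaction forwards and the propanoyl member's backwards, on paper: the energy of that exchange is the 2-furyl member's reaction energy less the propanoyl member's.

From electronic energy to free energy, -1.7 kcal/mol is the shift of the propanoyl member's reaction energy and -1.8 kcal/mol that of the 2-furyl member's; that takes the difference from -3.8 kcal/mol to -3.9 kcal/mol: a change of 0.1 kcal/mol.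

In this class, where 368 pairs of 264 reactions are counted, this change of the kind of energy shifts a reaction energy by 1.4 kcal/mol and the difference within a pair by 0.4 kcal/mol, median sizes; in eight pairs out of ten the difference changes by at most 0.7 kcal/mol; 303 pairs can be ranked in electronic energy, and in free energy the ranking is unchanged in 290, reversed in none and lost, as too close, in 13; this pair was itself counted.

Given a further pair from this class, take the difference as it stands in electronic energy and use that value in free energy: eight pairs out of ten stay within 0.7 kcal/mol; the ranking is kept in 290 of 303 ranked pairs; for a single reaction energy the median shift is 1.4 kcal/mol, two times the difference's 0.4 kcal/mol or more; the 0.7 kcal/mol reflects how the differences scatter, not how accurate the harmonic treatment is.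

Held against that rule, this pair's difference changes by 0.1 kcal/mol, within the rule's 0.7 kcal/mol; and the 2-furyl member keeps the lower reaction energy from electronic energy to free energy.

How often such an estimate holds was counted on some computed cases of the class; for further cases it may hold less often.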